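Student: Here is the step, `Clc1cccc(-c2cc[c:9]([N:5]=[N+:4]=[N-:3])[n:8]c2)c1>>Clc1cccc(-c2cc[c:9]3[n:5][n:4][n:3][n:8]3c2)c1`; how high is its barrier, and what does the transition state look like?

Tutor: Let's start where a forecaster would, with the structures alone. The forecaster first pictured N8 as an internal nucleophile reaching for the terminal azide nitrogen N3. As drawn, from left to right, this step is an azide-tetrazole ring closure. Read the drawing with care. On the left, a chain of three nitrogens hangs from C9, running N5, N4, N3, and N8 is the ring atom next to C9. On the right, the product has a five-membered ring fused to a six-membered one. N8-N3 is the bond that forms, and the chlorophenyl ring stands apart from the atoms that change.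

Now the reasoning on the barrier. The forecaster reasoned that the azide would first have to sit on the same side as N8. It expected the terminal nitrogen to bend toward N8 as well. Part of the barrier should go into that turning and bending. The rest should go into electronic reorganization as the lone pair of N8 is donated. The forecaster argued that the azide would lose its delocalization before the new ring paid anything back.

The forecaster expected the forming N8-N3 bond to be long at the transition state. It thought the distance would lie beyond a normal single bond between nitrogens and still be short enough for real overlap. The forecaster pictured a geometry between the bent azide and the closed ring. It expected the energy profile to rise and fall fairly symmetrically, and it concluded that the transition state would be central.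

Let's turn to the calculation, and first to its ground rules: the level is PBE0-D3(BJ)/def2-TZVP//B3LYP-D3(BJ)/def2-SVP in the gas phase and the energies are given in electronic energy, unless something else is named; a barrier is counted from the reactant at its lowest located minimum. The path runs in one stage. For the climb, the calculation arrives at a barrier of 20.2 kcal/mol in electronic energy above the reactant at its lowest located minimum at PBE0-D3(BJ)/def2-TZVP//B3LYP-D3(BJ)/def2-SVP in the gas phase. The blind forecast of 22.0 kcal/mol for the barrier in electronic energy above the reactant at its lowest located minimum at PBE0-D3(BJ)/def2-TZVP//B3LYP-D3(BJ)/def2-SVP in the gas phase came out 1.8 kcal/mol too high, which counts as a hit. The step as a whole comes with a -3.7 kcal/mol reaction energy in electronic energy between the separate, relaxed molecules of the two sides at PBE0-D3(BJ)/def2-TZVP//B3LYP-D3(BJ)/def2-SVP in the gas phase.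

Next, the new bond, which is where the geometry speaks. The optimised path has N8-N3 measuring 1.35 Å at the product end of the path and N8-N3 measuring 1.97 Å at the transition state. The forecast of 1.95 Å for N8-N3 came out 0.02 Å too short, which counts as a hit.

How far have the bonds and atoms come at that point? The bond orders are of Wiberg's kind, in the IAO basis and the charges are IAO charges, at B3LYP-D3(BJ)/def2-SVP. The ring side of the new bond shows N8 with a charge of -0.31 e at the reactant end of the path and N8 with a charge of -0.18 e at the transition state. The azide side shows N3 with a charge of -0.13 e at the reactant end of the path and N3 with a charge of -0.07 e at the transition state. The computed structure carries N8-N3 with a bond order of 0.45, beside C9-N5 with a bond order of 1.19 and N4-N3 with a bond order of 2.09. N8-N3 stands at 37% of its change in bond order. The blind forecast that the transition state would be central does not hold: the saddle point is early.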